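What does it cost to take this adduct to its product?

The step as drawn: `COc1cccc([S@H+:5][SiH2-:4])c1>>COc1cccc([S:5][SiH3:4])c1`. The step drawn here, read from left to right, is a shift of a hydrogen from sulfur to silicon in the Lewis adduct of a silylene with a single thiol molecule, the second half of the insertion into the S-H bond, computed in the gas phase.

Reading the left side: S5 carries the formal plus and three bonds, to the aryl ring, to H5 and to Si4. Si4 carries the formal minus and has two hydrogens of its own. The ring has a methoxy group meta to the sulfur. On the right, both formal charges are gone: S5 has two bonds, and Si4 has three hydrogens. The bookkeeping is short. Si4-H5 forms and S5-H5 breaks, in the same step. Si4-S5 is drawn single on both sides, and no bond of the ring or the methoxy group changes in the drawing.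

That leaves questions to work through. How stretched is the migrating hydrogen's pair of contacts at the saddle point? What becomes of the drawn plus and minus? And how high is the saddle point itself?

Geometry comes next. The saddle point shows lengths of 1.66 Å for Si4-H5 and 1.62 Å for S5-H5 at the transition state. For scale, the path starts with S5-H5 measuring 1.36 Å at the reactant end of the path and ends with Si4-H5 measuring 1.49 Å at the product end of the path.

Before I talk about progress, a note on terms: by bond order is meant the Wiberg bond order in the IAO basis, by charge the IAO charge, at B3LYP-D3(BJ)/def2-SVP. Has one of the two bonds come further than the other? In the calculation, Si4-H5 has covered 57% of the way to its product bond order at the transition state, and S5-H5 has covered 56% of the way to its product bond order. At the transition state, Si4-H5 and S5-H5 are about equally far along. This is a central transition state, and along the path the bonds change in one stage. The three bonds around the migrating hydrogen and the two heavy atoms come out with a bond order of 0.53 for Si4-H5 at the transition state, a bond order of 0.44 for S5-H5 and a bond order of 0.72 for Si4-S5.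

What is actually moving at the saddle point? The optimised structure has a single imaginary frequency of 796i cm-1. In that mode, S5-H5 makes up 65% of the stretching of the two forming and breaking bonds in the imaginary mode.

Now the drawn plus and minus: do the computed charges carry them? The path opens with -0.07 e on Si4 at the reactant end of the path and 0.23 e on S5. Then come 0.19 e on Si4 at the transition state and 0.00 e on S5.

Now the cost. Energies are given in electronic energy at ωB97M-V/def2-TZVP//B3LYP-D3(BJ)/def2-SVP in the gas phase and a barrier is counted from the reactant at its lowest located minimum, unless something else is named. With the saddle point and the minima on both sides kept as optimised at B3LYP-D3(BJ)/def2-SVP, the barrier in electronic energy above the reactant at its lowest located minimum in the gas phase comes to 13.3 kcal/mol at B3LYP-D3(BJ)/def2-SVP, 14.8 kcal/mol at B3LYP/6-31G(d), 14.4 kcal/mol at B3LYP-D3(BJ)/def2-TZVP, 17.6 kcal/mol at M06-2X/6-31G(d) and 17.9 kcal/mol at ωB97M-V/def2-TZVP.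

Does a surrounding medium move that number? At B3LYP-D3(BJ)/def2-SVP, in electronic energy, the SMD (solvation model based on density) continuum model of acetonitrile in place of the gas phase raises the barrier, counted from the reactant at its lowest located minimum, by 2.4 kcal/mol.

And where does the step end? It closes with a reaction energy of -47.0 kcal/mol at ωB97M-V/def2-TZVP//B3LYP-D3(BJ)/def2-SVP in the gas phase, in electronic energy, between the reactant and the product, each at its lowest located minimum.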